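As drawn, the reactant `O[C@@:2]12C[O:1][C@@H:8]1C2` is a bicyclic ether in which C2 and C8 are the two atoms shared by both rings. C2 carries the hydroxyl group and no hydrogen. C8 carries H8 and is bonded to the ring oxygen O1. A methylene group bridges C2 and C8 on one side, and a second methylene group links C2 to O1 on the other side.

The product `O[C@@H:2]1C[O+:1]=[C-:8]C1` keeps a single ring. Reading one drawing against the other, C2-C8 breaks and C8-H8 breaks, while C2-H8 forms. The hydrogen thus passes from C8 to its neighbour C2. C8 is left with two ring neighbours and is drawn with a negative formal charge beside a positively charged O1, and C8-O1 rises to a double bond. At the saddle point C2, H8 and C8 form a three-membered ring of reacting atoms, and C8-O1 lies outside it.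

The stationary points, the saddle point and the minima on both sides of it, were optimised at B3LYP-D3(BJ)/def2-SVP; each further level enters as a single point on these geometries. How high is the barrier of a step that opens a carbon-carbon bond and shifts a hydrogen along it? What does the product cost against the reactant? How do both numbers differ among the levels at hand?

By convention, energies are given in electronic energy at B3LYP-D3(BJ)/def2-SVP in the gas phase, unless something else is named, and a barrier is counted from the minimum at the reactant end of the path. For the climb to the saddle point, on the geometries optimised at B3LYP-D3(BJ)/def2-SVP, the saddle point's and those of the minima on both sides, the barrier in electronic energy above the minimum at the reactant end of the path in the gas phase comes to 56.1 kcal/mol at B3LYP-D3(BJ)/def2-SVP, 56.5 kcal/mol at B3LYP/def2-SVP and 58.0 kcal/mol at M06-2X/def2-TZVP. As to the dispersion correction, at B3LYP-D3(BJ)/def2-SVP, in electronic energy, the D3(BJ) dispersion term moves the barrier, counted from the minimum at the reactant end of the path, by 0.5 kcal/mol, which counts as about the same. With the other functional and basis set, in electronic energy in the gas phase, the change from B3LYP-D3(BJ)/def2-SVP to M06-2X/def2-TZVP//B3LYP-D3(BJ)/def2-SVP raises the barrier, counted from the minimum at the reactant end of the path, by 2.0 kcal/mol.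

The question of the product remains. At the geometry's own level the calculation finds a reaction energy of 6.0 kcal/mol in electronic energy between the minima at the two ends of the path at B3LYP-D3(BJ)/def2-SVP in the gas phase. The next set of single points yields a reaction energy of 6.6 kcal/mol in electronic energy between the minima at the two ends of the path at B3LYP/def2-SVP//B3LYP-D3(BJ)/def2-SVP in the gas phase. The remaining single points lead to a reaction energy of 7.7 kcal/mol in electronic energy between the minima at the two ends of the path at M06-2X/def2-TZVP//B3LYP-D3(BJ)/def2-SVP in the gas phase.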